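Let us start with what sits on the reacting atoms in `F/[CH:6]=[CH:4]/[CH:8]=[CH2:7].Clc1ccccc1[CH:3]=[O:1]>>F[C@@H:6]1[CH:4]=[CH:8][CH2:7][C@H:3](c2ccccc2Cl)[O:1]1`. C6, one end of the diene, carries a fluorine, and C7, the other end, is a bare methylene end. C3 is the carbonyl carbon, and it carries an aryl ring with a chlorine on the neighbouring ring carbon.

As drawn, from left to right, this step is a hetero-Diels-Alder reaction of a diene with a heterodienophile.

We can read the bookkeeping straight off the board. Two bonds form, C7-C3 and C6-O1. C3-O1, C4-C6 and C7-C8 each drop to a single bond, and C8-C4 rises to a double bond. The product ring has six atoms.

Now we bring in a blind forecast made from the structures. The forecaster reasoned that the carbonyl pi bond was strong and polar and that its orbital energies were ill suited to the diene. It reasoned that no Lewis acid was present to help. It expected little help from the fluorine on C6. The forecaster thought that the aryl ring would have to twist out of conjugation as C3 pyramidalized. It concluded that the climb would be a hard one.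

For the overall energy the forecaster reasoned that two sigma bonds would replace two pi bonds, one of them the strong carbonyl pi bond. It expected the lost conjugation between carbonyl and aryl ring to cost some of the gain. It also expected some stabilization from fluorine and ring oxygen sharing C6. It concluded that the product would lie moderately below the reactants.

We need one convention before any number: unless something else is named, an energy here is an electronic energy at ωB97M-V/def2-TZVP on geometries from B3LYP-D3(BJ)/def2-SVP in the gas phase and a barrier is counted from the separated molecules. The calculation finds a barrier that comes to 19.5 kcal/mol above the separated molecules, in electronic energy at ωB97M-V/def2-TZVP//B3LYP-D3(BJ)/def2-SVP in the gas phase. The blind forecast of 29.0 kcal/mol for the barrier in electronic energy above the separated molecules at ωB97M-V/def2-TZVP//B3LYP-D3(BJ)/def2-SVP in the gas phase proved 9.5 kcal/mol too high.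

From where do we count, though? The two partners also form a complex at the reactant end of the path, and from that minimum we have a barrier that comes to 22.7 kcal/mol above the complex of the two partners, in electronic energy at ωB97M-V/def2-TZVP//B3LYP-D3(BJ)/def2-SVP in the gas phase. Counted from the complex of the two partners the barrier in electronic energy at B3LYP-D3(BJ)/def2-SVP in the gas phase is 5.0 kcal/mol higher than counted from the separated molecules. The depth of the complex is no sharp number here: in a double-zeta basis close partners borrow each other's basis functions, and that lowers both the complex and the transition state by a few kcal/mol against the separated molecules.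

Now we leave the starting point alone and turn to the method.

What do the other methods give on the same structures? With the saddle point and the minima on both sides kept as optimised at B3LYP-D3(BJ)/def2-SVP, the barrier in electronic energy above the separated molecules in the gas phase comes to 14.4 kcal/mol at B3LYP-D3(BJ)/def2-SVP, 24.1 kcal/mol at B3LYP/6-31G(d), 12.0 kcal/mol at PBE0-D3(BJ)/def2-SVP, 21.7 kcal/mol at ωB97X-D/def2-TZVP and 19.5 kcal/mol at ωB97M-V/def2-TZVP. In electronic energy in the gas phase, the change from B3LYP-D3(BJ)/def2-SVP to B3LYP/6-31G(d)//B3LYP-D3(BJ)/def2-SVP raises the barrier, counted from the separated molecules, by 9.7 kcal/mol. In electronic energy in the gas phase, the change from B3LYP-D3(BJ)/def2-SVP to PBE0-D3(BJ)/def2-SVP//B3LYP-D3(BJ)/def2-SVP lowers the barrier, counted from the separated molecules, by 2.4 kcal/mol. In electronic energy in the gas phase, the change from B3LYP-D3(BJ)/def2-SVP to ωB97X-D/def2-TZVP//B3LYP-D3(BJ)/def2-SVP raises the barrier, counted from the separated molecules, by 7.3 kcal/mol.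

Last on our list come the continuum models. The barrier, counted from the separated molecules, rises by 1.4 kcal/mol on the way from the gas phase into a conductor-like polarizable continuum model of acetonitrile, at B3LYP-D3(BJ)/def2-SVP, in electronic energy. The barrier, counted from the separated molecules, moves by 0.8 kcal/mol on the way from the gas phase into the SMD (solvation model based on density) continuum model of acetonitrile, at B3LYP-D3(BJ)/def2-SVP, in electronic energy: the two values count as about the same. The barrier, counted from the separated molecules, moves by 0.8 kcal/mol on the way from the gas phase into a conductor-like polarizable continuum model of toluene, at B3LYP-D3(BJ)/def2-SVP, in electronic energy: the two values count as about the same. The barrier, counted from the separated molecules, moves by 0.8 kcal/mol on the way from the gas phase into the SMD (solvation model based on density) continuum model of toluene, at B3LYP-D3(BJ)/def2-SVP, in electronic energy: the two values count as about the same.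

Where does the step lead? The blind forecast of -15.0 kcal/mol for the reaction energy in electronic energy between the separate, relaxed molecules of the two sides at ωB97M-V/def2-TZVP//B3LYP-D3(BJ)/def2-SVP in the gas phase proved 15.9 kcal/mol too high. The step delivers a reaction energy that comes to -30.9 kcal/mol between the separate, relaxed molecules of the two sides, in electronic energy at ωB97M-V/def2-TZVP//B3LYP-D3(BJ)/def2-SVP in the gas phase. The path shows a reaction energy that comes to -27.7 kcal/mol between the minima at the two ends of the path, in electronic energy at ωB97M-V/def2-TZVP//B3LYP-D3(BJ)/def2-SVP in the gas phase. Its companion is a reaction energy that comes to -24.5 kcal/mol between the minima at the two ends of the path, in electronic energy at B3LYP-D3(BJ)/def2-SVP in the gas phase.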